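The bonds to be made in `CC(=O)[N-:6]/[N+:8](C)=[N:2]/C.C/[CH:9]=[CH:7]/[N+](=O)[O-]>>CC(=O)[N:6]1[N:8](C)[N:2](C)[C@@H:7]([N+](=O)[O-])[C@@H:9]1C` are N2-C7 and N6-C9. No bond is broken outright on the way to the product: N2-N8 drops to a single bond and C7-C9 drops to a single bond. One partner, `C/[N:2]=[N+:8](\C)[N-:6]C(C)=O`, is an open chain of three nitrogen atoms, N6, N8 and N2. N8 stands in the middle, carries the formal positive charge and bears a methyl group. N6, at one end, carries the formal negative charge and bears an acetyl group. N2, at the other end, bears a methyl group and is double-bonded to N8. The other partner, `C/[CH:9]=[CH:7]/[N+](=O)[O-]`, is an alkene with the carbons C7 and C9. C7 bears a nitro group and one hydrogen, C9 bears a methyl group and one hydrogen, and the nitro and methyl groups are drawn trans across the double bond. As drawn, from left to right, this step is a 1,3-dipolar cycloaddition of an azimine to an alkene.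

Read off the labels, the new bonds join the two ends of the nitrogen chain to the two alkene carbons. N2, the end with the methyl group, is joined to C7, the carbon with the nitro group. N6, the end with the acetyl group, is joined to C9, the carbon with the methyl group. The carbonyl carbon of the acetyl group is bonded directly to N6, and the nitrogen of the nitro group is bonded directly to C7. In the product, `CC(=O)[N:6]1[C@@H:9](C)[C@H:7]([N+](=O)[O-])[N:2](C)[N:8]1C`, N6 and N8 carry no formal charge, and the nitro group keeps its own pair of formal charges. This product is a five-membered ring, closed through N6, N8, N2, C7 and C9 in that order, with three nitrogen atoms in a row and two carbon atoms. Every substituent stays on its atom: the acetyl group on N6, a methyl group on each of N8 and N2, the nitro group on C7 and a methyl group on C9. C7 and C9 are stereocentres as drawn. This step runs through the exo transition state, with the nitro group as the reference group on the alkene. The path was traced from that saddle point down to both ends.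

Counted from the complex of the two partners, the energies are electronic, at B3LYP-D3(BJ)/def2-SVP in the gas phase; how far a bond has come is measured by the share made of its change in Wiberg bond order from end to end of the path. 13.6 kcal/mol up to the saddle point, -24.2 kcal/mol from end to end of the path. The saddle point has N2-C7 at 2.25 Å (bond order 0.30) and N6-C9 at 1.96 Å (bond order 0.46). At the saddle point the two forming bonds have come 38% of their way on the mean; its class, 227 steps computed alike, has a median of 38%, with eight of ten from 33% to 41%: this step lies inside that span. Of these steps the half with a reaction energy of -29.2 kcal/mol or under has its saddle points at a median of 37%, the other half at 39%: in this class the bonds have come less far at the saddle points of the more downhill steps; this step is of the less downhill half. Three classes computed alike, in the order of their median reaction energies, each with that median and with the median of how far the bonds have come at its saddle points: 104 steps of the kind a 1,5-electrocyclisation of a C-vinyl azomethine ylide: -41.0 kcal/mol, 31%; this step's own class, 227 steps: -29.2 kcal/mol, 38%; 56 steps of the kind a 1,2-shift of silicon from carbon to oxygen in an acylsilane: +31.7 kcal/mol, 53%. In this step's class the bonds have come within 5 points of the class's median in eight of ten or more of the steps: so much to allow for on a next step of the class; less far the more downhill that next step is.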